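Which bonds have to be made and broken in `C/[N:1]=[N+:4](\C)[N-:2]C(=O)C(F)(F)F.N#CC[C:9]#[CH:7]>>C[N:1]1[N:4](C)[N:2](C(=O)C(F)(F)F)[CH:7]=[C:9]1CC#N`? Two new bonds form, N1-C9 and N2-C7. Nothing breaks outright as drawn: N1-N4 drops to a single bond, and C9-C7, a triple bond on the left, stands as a double bond on the right. The step drawn here, read from left to right, is a 1,3-dipolar cycloaddition of an azimine to an alkyne.

Now take the two molecules apart, and keep your eye on the reacting atoms. The azimine `C/[N:1]=[N+:4](\C)[N-:2]C(=O)C(F)(F)F` is a chain of three nitrogens. N1 is one end of the chain: it carries a methyl group and has a double bond to N4. N4 is the middle atom, and it carries a second methyl group and the formal positive charge. N2 is the other end. It has the formal negative charge and carries the trifluoroacetyl group, a carbonyl carbon bonded to a trifluoromethyl group. So the two ends of the chain bear different groups.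

Its partner is the alkyne `[CH:7]#[C:9]CC#N`. What sits on its two carbons? C7 is the terminal carbon and bears a hydrogen. C9 bears a methylene group, and that methylene group carries the cyano group. The two alkyne carbons differ as well.

Which end of the chain goes to which carbon? The labels tell you. N1, with its methyl group, goes to C9, the carbon with the cyanomethyl group. N2, with its trifluoroacetyl group, goes to C7, the carbon with the hydrogen.

Now walk round the product `C[N:1]1[C:9](CC#N)=[CH:7][N:2](C(=O)C(F)(F)F)[N:4]1C`. N1, N4, N2, C7 and C9 are joined in a ring. N1 keeps its methyl group and is bonded to N4 and C9. N4 keeps its methyl group, N2 its trifluoroacetyl group, C7 its hydrogen and C9 its cyanomethyl group. The double bond of the ring lies between C7 and C9, and all three nitrogens are neutral as drawn.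

Between these two ends lies the saddle point, where the reacting atoms form a ring of five atoms. How far have N1-C9 and N2-C7 come there, and where does that stand among steps of the same class?

Energies are electronic, at B3LYP-D3(BJ)/def2-SVP in the gas phase, counted from the complex of the two partners; how far a bond has come means the share made of its change in Wiberg bond order between the path's two ends. 17.2 kcal/mol up to the saddle point, -49.3 kcal/mol from end to end of the path. The saddle point in numbers: N1-C9 2.17 Å (bond order 0.34) and N2-C7 2.10 Å (bond order 0.33). On the mean the two forming bonds have come 31% of their way at the saddle point; the 158 steps of its class computed alike show a median of 30%, eight of ten between 28% and 32%: this step lies at the upper edge of that span, within a point of its end. These steps split at their median reaction energy, -51.5 kcal/mol: the more downhill half has its saddle points at a median of 29%, the other half at 30%: within a point of each other: in this class the two halves do not part; this step is of the less downhill half. Beside two other classes computed alike, from the most downhill on, each with its median reaction energy and the median of how far the bonds have come at its saddle points: this step's class, 158 steps: -51.5 kcal/mol, 30%; a transfer of two hydrogens from an amine borane to a carbonyl group, 97 steps: -15.3 kcal/mol, 38%; a four-electron ring opening of a 1-azetine, 284 steps: -6.2 kcal/mol, 46%. Within 2 points of the median of this step's class: there lie eight of ten or more of its steps, and so much a next step of the class has to allow for.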